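The bonds that have to be made and changed in `c1ccc([C:3]#[N+:6][N-:2][C:8](c2ccoc2)=[O:4])cc1>>c1ccc(-[c:3]2[o:4][c:8](-c3ccoc3)[n:2][n:6]2)cc1` are C3-O4, N2-C8, C3-N6 and C8-O4.

The step drawn here, read from left to right, is a ring closure of an N-acyl nitrile imine to a 1,3,4-oxadiazole.

The reactant is one open-chain molecule, and its reacting part is a chain of five atoms running C3, N6, N2, C8, O4. C3 stands at one end of this chain. It carries a phenyl ring and is drawn with a triple bond to N6. N6 bears a formal positive charge and has a single bond to N2, which bears a formal negative charge. N2 in turn has a single bond to C8. C8 carries a furan ring, attached through a furan carbon that has no bond to the furan oxygen, and it has a double bond to O4. O4 stands at the other end of the chain, bonded to C8 alone.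

The one new sigma connection is C3-O4, which forms between the two ends of the chain, so a ring closes. No bond is marked as breaking, no hydrogen moves and no atom leaves. C8-O4 drops to a single bond.

The drawn product has a new five-membered ring of one oxygen, two nitrogens and two carbons, and it bears no formal charges. Both N2-C8 and C3-N6 are bonds of this ring. O4 now links C3 and C8, C3 keeps the phenyl ring, and C8 keeps the furan ring.

Both barriers count from the reactant at its lowest located minimum, at B3LYP-D3(BJ)/def2-SVP, with geometries and harmonic frequencies of that level, as an ideal gas at 298.15 K and 1 atm; in this class one molecule passes through the saddle point.

A Gibbs free energy of activation adds to the electronic barrier the changes in zero-point energy, thermal enthalpy and, times minus the temperature, entropy.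

This reaction's barrier: 6.5 kcal/mol in electronic energy, 7.5 kcal/mol in free energy; the correction is +1.0 kcal/mol.

By itself the entropy term is +2.0 kcal/mol: on one molecule's way to the saddle point, translation and nearly all rotation stay as they were.

Four in five of 97 counted reactions of the class show a correction from +0.4 kcal/mol to +1.4 kcal/mol, median +0.8 kcal/mol; here it lies inside that range.

Adding 0.8 kcal/mol to the electronic barrier of each of these reactions gave the one in free energy to within 0.6 kcal/mol in at least four cases in five: the margin to keep.

Here: 7.3 kcal/mol by the sum, 7.5 kcal/mol by the calculation: 0.2 kcal/mol apart, inside the margin.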